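`C[CH:8]=[N+:9]=[N-:4].C/[N:1]=[CH:6]/CC(F)F`

C8-C6 and N4-N1 are the two bonds to be made in `C[CH:8]=[N+:9]=[N-:4].C/[N:1]=[CH:6]/CC(F)F>>C[C@H:8]1[N:9]=[N:4][N:1](C)[C@@H:6]1CC(F)F`. The step drawn here, read from left to right, is a 1,3-dipolar cycloaddition of a diazo compound to an imine. And what has to be broken? As drawn, no bond between these atoms is lost outright: C8-N9 drops to a single bond, and C6-N1 drops to a single bond. Who brings what? The diazo compound `C[CH:8]=[N+:9]=[N-:4]` is a chain of three atoms, C8, N9 and N4. C8 carries a methyl group and one hydrogen, N9 bears the formal positive charge, and N4 bears the formal negative charge. The imine `C/[N:1]=[CH:6]/CC(F)F` brings the double bond between C6 and N1. N1 carries a methyl group, and C6 carries one hydrogen and a methylene group that ends in a carbon with two fluorines. What is new in the product `C[C@H:8]1[N:9]=[N:4][N:1](C)[C@@H:6]1CC(F)F`? You now have a five-membered ring of three nitrogens and two carbons. The formal charges are gone, N1 bears three single bonds, and C8 and C6 are stereocentres. Counted from the separated molecules: electronic energies, gas phase, geometries from B3LYP-D3(BJ)/def2-SVP throughout. At M06-2X/def2-TZVP this step's barrier is 16.6 kcal/mol, at ωB97M-V/def2-TZVP 14.8 kcal/mol: a move by -1.8 kcal/mol. The 67 steps of its class computed alike show -1.8 kcal/mol in the median for that change, eight of ten between -2.4 kcal/mol and -0.9 kcal/mol: this step lies inside that span. The barrier at M06-2X/def2-TZVP with the class's median added came within 0.9 kcal/mol of the barrier at ωB97M-V/def2-TZVP in eight of ten or more of these steps: allow for as much on a next step of the class. If nothing is added, this step's barrier at M06-2X/def2-TZVP is 1.8 kcal/mol off the one at ωB97M-V/def2-TZVP; the class's median added gives a sum of 14.8 kcal/mol, 0.0 kcal/mol away: within the allowance. This step belongs to the 67 steps counted.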